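The ethyl member: `CC[C:1]#[N+:2][CH2-:7].CC[C:8]#[CH:9]>>CC[C:1]1=[N:2][CH2:7][CH:9]=[C:8]1CC`. The 2-thienyl member: `CC[C:1]#[N+:2][CH2-:7].c1csc([C:8]#[CH:9])c1>>CC[C:1]1=[N:2][CH2:7][CH:9]=[C:8]1c1cccs1`. The two reactions shown share their class: either one, taken from left to right as drawn, is a 1,3-dipolar cycloaddition of a nitrile ylide to an alkyne.

In both the ethyl member and the 2-thienyl member, the left-hand side holds the same nitrile ylide, `[CH2-:7][N+:2]#[C:1]CC`, beside a terminal alkyne, and the right-hand side holds one molecule. That molecule has two bonds that the left-hand side lacks: C1-C8 and C7-C9, each a new carbon-carbon single bond. No bond of the left-hand side is gone. C8-C9, a triple bond on the left-hand side, is a double bond on the right-hand side, and the carbon-nitrogen triple bond of the ylide is a double bond there. The formal positive charge on N2 and the formal negative charge on C7 are absent from the right-hand side. The new ring runs through C1, N2, C7, C9 and C8. It is a five-membered ring with one nitrogen atom. The one group changed from member to member is the substituent on C8: an ethyl group in the ethyl member, a 2-thienyl group in the 2-thienyl member. On each side this group sits directly on an atom whose bonds change: on the left-hand side on the substituted alkyne carbon, on the right-hand side on a ring atom bonded to C1 and C9.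

A difference of 1.0 kcal/mol or less is too close to call; above that, the lower reaction energy is the more negative or less positive one; structures are not part of the comparison: reactants and products are those optimised at B3LYP-D3(BJ)/def2-SVP for both levels; either member's reaction energy is a difference between the separate, relaxed molecules of the two sides: right-hand side less left-hand side; the reaction energies compared are electronic ones, for the gas phase. The reaction energies at B3LYP/def2-SVP are -86.7 kcal/mol (the ethyl member) and -85.6 kcal/mol (the 2-thienyl member); the two differ by 1.1 kcal/mol, with the ethyl member the lower. Taken at B3LYP-D3(BJ)/def2-SVP, the reaction energy is -93.3 kcal/mol in the ethyl member's case and -93.2 kcal/mol in the 2-thienyl member's: too close to call, the difference being 0.1 kcal/mol. The difference, the 2-thienyl member's reaction energy less the ethyl member's, is itself a reaction energy: that of a formal exchange, the 2-thienyl member's reaction run forwards and the ethyl member's run backwards. From B3LYP/def2-SVP to B3LYP-D3(BJ)/def2-SVP, -6.6 kcal/mol is the shift of the ethyl member's reaction energy and -7.6 kcal/mol that of the 2-thienyl member's; the difference reads +1.1 kcal/mol at B3LYP/def2-SVP and +0.1 kcal/mol at B3LYP-D3(BJ)/def2-SVP and so changes by 1.0 kcal/mol. From 305 reactions of this class 330 pairs were formed and counted: the median shift of a reaction energy is 7.0 kcal/mol in size, the median change of a difference 0.7 kcal/mol; eight in ten differences change by 1.4 kcal/mol or less; 218 pairs can be ranked at B3LYP/def2-SVP, and at B3LYP-D3(BJ)/def2-SVP the ranking is unchanged in 161, reversed in 1 and lost, as too close, in 56; this pair was itself counted for the class. On a further pair from this class, no correction is applied: the difference at B3LYP/def2-SVP is taken over at B3LYP-D3(BJ)/def2-SVP, and eight times out of ten that misses by 1.4 kcal/mol or less; the ranking is kept in 161 of 218 ranked pairs; single reaction energies are shifted at least twice as much, 7.0 kcal/mol against 0.7 kcal/mol in the median; what is measured is the change of level, not the error of either level. For this pair the rule is off by 1.0 kcal/mol, a miss within the 1.4 kcal/mol that covers eight pairs in ten; the ethyl member lies lower at B3LYP/def2-SVP, while at B3LYP-D3(BJ)/def2-SVP no lower member can be named.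

How often such an estimate holds was counted on some computed cases of the class; for further cases it may hold less often.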